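`C[N+:4](=[CH2:5])[CH2-:6].CC(=O)N[CH:1]=[CH2:8]>>CC(=O)N[C@H:1]1[CH2:6][N:4](C)[CH2:5][CH2:8]1`

`C[N+:4](=[CH2:5])[CH2-:6].CCC[CH:1]=[CH2:8]>>CCC[C@@H:1]1[CH2:6][N:4](C)[CH2:5][CH2:8]1`

Taken from left to right as drawn, the one reaction is a 1,3-dipolar cycloaddition of an azomethine ylide to an alkene and so is the other.

Both the acetamido member and the propyl member start from the same azomethine ylide, `[CH2:5]=[N+:4]([CH2-:6])C`. In that ylide, N4 carries a methyl group and the formal plus charge; it is double-bonded to C5 and single-bonded to C6, and C6 carries the formal minus charge. The other partner on the left-hand side is a terminal alkene, with C1 double-bonded to C8 and C8 a methylene end. In the acetamido member that alkene is `[CH2:8]=[CH:1]NC(C)=O`; in the propyl member it is `[CH2:8]=[CH:1]CCC`. The right-hand side of each reaction is one neutral molecule with a saturated five-membered ring made of C1, C6, N4, C5 and C8: `CC(=O)N[C@@H:1]1[CH2:8][CH2:5][N:4](C)[CH2:6]1` for the acetamido member, `CCC[C@H:1]1[CH2:8][CH2:5][N:4](C)[CH2:6]1` for the propyl member. The drawing has two new bonds, alike in both reactions: C5-C8 forms and C6-C1 forms. C5-N4 drops to a single bond, and C8-C1 drops to a single bond. The one changed group stands on C1: the acetamido member has an acetamido group there, joined through its nitrogen, and the propyl member a propyl group, joined through its end carbon. On both sides of each reaction that group sits directly on C1, an atom whose bonds change.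

Right-hand side less left-hand side, taken between the separate, relaxed molecules of the two sides: that is either member's reaction energy; the level B3LYP-D3(BJ)/def2-SVP and the gas phase are common to the four reaction energies; lower means further towards the negative; at 1.0 kcal/mol or less apart, two reaction energies are too close to call; structures are not part of the comparison: reactants and products are those of B3LYP-D3(BJ)/def2-SVP, and so are the harmonic frequencies; free energy is meant at 298.15 K, with each molecule as an ideal gas at 1 atm; where two molecules become one, the free motion of two is traded for vibration in one, and the entropy so lost puts the reaction energy in free energy above the electronic one.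

For the reaction energy in electronic energy the calculation returns -67.0 kcal/mol for the acetamido member and -69.4 kcal/mol for the propyl member: the propyl member is lower in reaction energy by 2.4 kcal/mol.

In free energy, -47.7 kcal/mol is computed as the reaction energy of the acetamido member, -50.2 kcal/mol as that of the propyl member; the propyl member's reaction energy is the lower of the two, by 2.5 kcal/mol.

The difference, the propyl member's reaction energy less the acetamido member's, is what a formal exchange would cost or give: the propyl member's reaction forwards together with the acetamido member's backwards.

The shifts from electronic energy to free energy are +19.3 kcal/mol (the acetamido member) and +19.2 kcal/mol (the propyl member); the difference reads -2.4 kcal/mol in electronic energy and -2.5 kcal/mol in free energy and so changes by 0.1 kcal/mol.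

Within the class (381 counted pairs from 354 reactions), the median sizes are 18.6 kcal/mol for the shift of a reaction energy and 0.5 kcal/mol for the change of a difference; in eight pairs out of ten the change stays at 1.0 kcal/mol or less; a lower member can be named in electronic energy in 298 pairs: in free energy the same member is lower in 278, the other in none, and the call is too close in 20; that count includes this pair.

On a further pair from this class, the difference in electronic energy is kept as the estimate in free energy, with 1.0 kcal/mol either way covering eight cases out of ten; of the 298 ranked pairs the ranking survives in 278; one reaction energy alone shifts by 18.6 kcal/mol in the median, at least double the 0.5 kcal/mol of a difference; what is measured is the change of the kind of energy, not the error of the harmonic treatment.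

This pair's own difference changes by 0.1 kcal/mol between the two settings, within the rule's 1.0 kcal/mol; the propyl member stays the lower member, in electronic energy and in free energy.

How often such an estimate holds was counted on some computed cases of the class; for further cases it may hold less often.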